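What sits on the reacting atoms? The drawing tells: `C/[N:8]=[C:3](\C(F)(F)F)[O:7][c:2]1cccc(-c2ncco2)c1>>C[N:8]([C:3](C(F)(F)F)=[O:7])[c:2]1cccc(-c2ncco2)c1`. C3 carries the trifluoromethyl group and is bonded to both O7 and N8. N8 carries a methyl group. C2 is a carbon of the benzene ring, and the oxazolyl group stands meta to it. As drawn, from left to right, this step is a Chapman rearrangement. As drawn, C2-N8 forms and C2-O7 breaks. O7-C3 rises to a double bond and C3-N8 drops to a single bond.

What would one expect from these structures alone? The forecaster pictured C2 bonded to O7 and N8 at once at the saddle point. The forecaster reasoned that the trifluoromethyl group would pull electron density from N8 and leave a weaker nucleophile. The forecaster judged that these two features would decide the height of the barrier. The forecaster reasoned that the amide carbonyl would be much more stable than the imidate arrangement. It expected a clearly downhill step.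

Two things now have to be known: how high the saddle point lies, and in what terms that height is counted. The level is ωB97M-V/def2-TZVP//B3LYP-D3(BJ)/def2-SVP in the gas phase, the energies are given in electronic energy and a barrier is counted from the reactant at its lowest located minimum, unless something else is named. The calculation finds a barrier that comes to 43.5 kcal/mol above the reactant at its lowest located minimum, in electronic energy at ωB97M-V/def2-TZVP//B3LYP-D3(BJ)/def2-SVP in the gas phase. The blind forecast of 38.0 kcal/mol for the barrier in electronic energy above the reactant at its lowest located minimum at ωB97M-V/def2-TZVP//B3LYP-D3(BJ)/def2-SVP in the gas phase proved 5.5 kcal/mol too low.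

But is a bare electronic energy the barrier that a molecule meets? The vibrations have to be brought in, one term at a time. Zero-point energy enters next, with a barrier that comes to 41.6 kcal/mol above the reactant at its lowest located minimum, in electronic energy with zero-point energy at ωB97M-V/def2-TZVP//B3LYP-D3(BJ)/def2-SVP in the gas phase. Enthalpy brings a barrier that comes to 41.6 kcal/mol above the reactant at its lowest located minimum, in enthalpy at ωB97M-V/def2-TZVP//B3LYP-D3(BJ)/def2-SVP in the gas phase. For free energy a treatment of the vibrations must be chosen, and the harmonic one yields a barrier that comes to 41.8 kcal/mol above the reactant at its lowest located minimum, in free energy (harmonic, 1 atm) at ωB97M-V/def2-TZVP//B3LYP-D3(BJ)/def2-SVP in the gas phase. What if the low modes are handled differently? Their treatment after Grimme gives a barrier that comes to 41.6 kcal/mol above the reactant at its lowest located minimum, in free energy (low modes after Grimme, 1 atm) at ωB97M-V/def2-TZVP//B3LYP-D3(BJ)/def2-SVP in the gas phase. Which reference does a free energy assume? The standard state of a free energy for a dissolved species is the reference concentration at which that species is counted. At the molar standard state the harmonic route gives a barrier that comes to 41.8 kcal/mol above the reactant at its lowest located minimum, in free energy (harmonic, 1 M) at ωB97M-V/def2-TZVP//B3LYP-D3(BJ)/def2-SVP in the gas phase, and the route after Grimme gives a barrier that comes to 41.6 kcal/mol above the reactant at its lowest located minimum, in free energy (low modes after Grimme, 1 M) at ωB97M-V/def2-TZVP//B3LYP-D3(BJ)/def2-SVP in the gas phase.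

How much hangs on the choice of functional and basis set? One set of structures, the saddle point and the minima on both sides as optimised at B3LYP-D3(BJ)/def2-SVP, gives a barrier in electronic energy above the reactant at its lowest located minimum in the gas phase of 43.7 kcal/mol at B3LYP-D3(BJ)/def2-SVP, 47.1 kcal/mol at M06-2X/6-311+G(d,p), 47.3 kcal/mol at M06-2X/def2-TZVP, 41.7 kcal/mol at PBE0-D3(BJ)/def2-TZVP and 43.5 kcal/mol at ωB97M-V/def2-TZVP. Each shift deserves its own check. With B3LYP-D3(BJ)/def2-SVP as the reference, M06-2X/6-311+G(d,p)//B3LYP-D3(BJ)/def2-SVP gives a barrier, counted from the reactant at its lowest located minimum, that is 3.4 kcal/mol higher, in electronic energy in the gas phase. Next, with B3LYP-D3(BJ)/def2-SVP as the reference, M06-2X/def2-TZVP//B3LYP-D3(BJ)/def2-SVP gives a barrier, counted from the reactant at its lowest located minimum, that is 3.6 kcal/mol higher, in electronic energy in the gas phase. Finally, with B3LYP-D3(BJ)/def2-SVP as the reference, PBE0-D3(BJ)/def2-TZVP//B3LYP-D3(BJ)/def2-SVP gives a barrier, counted from the reactant at its lowest located minimum, that is 2.0 kcal/mol lower, in electronic energy in the gas phase.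

One question remains: where does the step lead? One figure is a reaction energy that comes to -19.8 kcal/mol between the minima at the two ends of the path, in electronic energy at B3LYP-D3(BJ)/def2-SVP in the gas phase. A second is a reaction energy that comes to -18.2 kcal/mol between the minima at the two ends of the path, in electronic energy at ωB97M-V/def2-TZVP//B3LYP-D3(BJ)/def2-SVP in the gas phase. A third is a reaction energy that comes to -21.4 kcal/mol between the reactant and the product, each at its lowest located minimum, in electronic energy at ωB97M-V/def2-TZVP//B3LYP-D3(BJ)/def2-SVP in the gas phase. The blind forecast of -18.0 kcal/mol for the reaction energy in electronic energy between the reactant and the product, each at its lowest located minimum at ωB97M-V/def2-TZVP//B3LYP-D3(BJ)/def2-SVP in the gas phase proved 3.4 kcal/mol too high.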